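Note to self on one saddle point. In `O=[C:4]=[CH:6]Br`, C6 carries a bromine atom and one hydrogen, and its neighbour C4 carries only the oxygen. In `O=[C:1]=[CH:5]C(F)(F)F`, C5 carries a trifluoromethyl group and one hydrogen, and its neighbour C1 carries only the oxygen. The product `O=[C:1]1[C@H:6](Br)[C:4](=O)[C@@H:5]1C(F)(F)F` has a four-membered ring of C4, C6, C1 and C5. The two carbonyl carbons, C4 and C1, stand opposite each other in that ring, and so do C6 and C5, the carbons with the substituents.

Two bonds form. C6-C1 joins the bromine-bearing carbon to the carbonyl carbon of the other molecule, and C4-C5 closes the ring. C6-C4 drops to a single bond, and C5-C1 drops to a single bond.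

The step drawn here, read from left to right, is a [2+2] cycloaddition of two ketenes to a cyclobutane-1,3-dione.

The saddle point and the minima on both sides were optimised at B3LYP-D3(BJ)/def2-SVP in the gas phase, and every other level here is a single point on those geometries. How high is the saddle point above the two separated ketenes? How far does that barrier differ from level to level on the same structures? And what does the reaction energy come to at each level?

Convention for these notes: energies are given in electronic energy at B3LYP-D3(BJ)/def2-SVP in the gas phase, unless something else is named, and a barrier is counted from the separated molecules.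

Shifts next, one level at a time, with the two levels that share a basis set as a pair and the other two after them. In electronic energy in the gas phase, the change from B3LYP-D3(BJ)/def2-SVP to B3LYP/6-31G(d)//B3LYP-D3(BJ)/def2-SVP raises the barrier, counted from the separated molecules, by 4.2 kcal/mol. Next in that pair, in electronic energy in the gas phase, the change from B3LYP-D3(BJ)/def2-SVP to M06-2X/6-31G(d)//B3LYP-D3(BJ)/def2-SVP raises the barrier, counted from the separated molecules, by 3.8 kcal/mol. Turning to the remaining two, in electronic energy in the gas phase, the change from B3LYP-D3(BJ)/def2-SVP to PBE0-D3(BJ)/def2-TZVP//B3LYP-D3(BJ)/def2-SVP lowers the barrier, counted from the separated molecules, by 1.1 kcal/mol. To close the round, in electronic energy in the gas phase, the change from B3LYP-D3(BJ)/def2-SVP to ωB97M-V/def2-TZVP//B3LYP-D3(BJ)/def2-SVP raises the barrier, counted from the separated molecules, by 4.6 kcal/mol.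

Now the heights themselves, in the same order of levels, with the geometry's own level at the head. The barrier in electronic energy above the separated molecules in the gas phase, always with the saddle point and the minima on both sides as optimised at B3LYP-D3(BJ)/def2-SVP, comes to 12.8 kcal/mol at B3LYP-D3(BJ)/def2-SVP, 17.1 kcal/mol at B3LYP/6-31G(d), 16.6 kcal/mol at M06-2X/6-31G(d), 11.7 kcal/mol at PBE0-D3(BJ)/def2-TZVP and 17.4 kcal/mol at ωB97M-V/def2-TZVP.

Now the other end of the step, the ring product against the two ketenes. For this pair of sides the calculation has a reaction energy in electronic energy between the separate, relaxed molecules of the two sides at B3LYP-D3(BJ)/def2-SVP in the gas phase that comes to -27.7 kcal/mol. Next stands a reaction energy in electronic energy between the separate, relaxed molecules of the two sides at B3LYP/6-31G(d)//B3LYP-D3(BJ)/def2-SVP in the gas phase that comes to -24.4 kcal/mol. The same structures yield a reaction energy in electronic energy between the separate, relaxed molecules of the two sides at M06-2X/6-31G(d)//B3LYP-D3(BJ)/def2-SVP in the gas phase that comes to -31.5 kcal/mol. After that comes a reaction energy in electronic energy between the separate, relaxed molecules of the two sides at PBE0-D3(BJ)/def2-TZVP//B3LYP-D3(BJ)/def2-SVP in the gas phase that comes to -28.7 kcal/mol. Closing the round is a reaction energy in electronic energy between the separate, relaxed molecules of the two sides at ωB97M-V/def2-TZVP//B3LYP-D3(BJ)/def2-SVP in the gas phase that comes to -26.1 kcal/mol.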